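Before any calculation, a forecaster would have only the structures, the bonds that change, the level and the medium; it would have no number from the calculation. The reaction as drawn is `C[C:5]#[N+:1][CH2-:3].CCOC(=O)[C:8]#[CH:2]>>CCOC(=O)[C:8]1=[CH:2][CH2:3][N:1]=[C:5]1C`. The step drawn here, read from left to right, is a 1,3-dipolar cycloaddition of a nitrile ylide to an alkyne. Partner A is `[CH2-:3][N+:1]#[C:5]C`, which bears N1, C3 and C5, and partner B is `[CH:2]#[C:8]C(=O)OCC`, which bears C2 and C8.

In partner A, C5 carries a methyl group and is joined to N1 by a triple bond. N1 carries a formal positive charge, and C3 is a methylene end with a formal negative charge. In partner B, C8 and C2 share a triple bond, C8 carries the ester group and C2 carries a hydrogen. Two bonds form, C5-C8 and C3-C2. C8-C2 stands as a double bond in the product. The product holds a five-membered ring. Its atoms run N1, C3, C2, C8, C5 around the ring, with the methyl group on C5, the ester group on C8 and a double bond between N1 and C5. The product bears no formal charge.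

The forecaster reasoned that partner A would have a high-lying occupied orbital concentrated on C3, a placement that is probably mistaken, since in a simple nitrile ylide this orbital is spread over both end carbons and is usually held to be larger on the nitrile carbon, here C5. It reasoned that the ester group on C8 would pull electron density out of the triple bond and leave C2 as the most electron-poor site. In the forecaster's picture, the dominant interaction should therefore be donation from C3 into the alkyne at C2. C5 should only begin to approach C8 at that stage. C3-C2 was expected to lie within the usual range for a forming carbon-carbon bond, and C5-C8 was expected to stay long. The frontier-orbital gap should be small and the distortion on the way to the transition state should be modest. From these two points the forecaster inferred its figure for the barrier above the separated molecules. With both forming bonds still long against their final single-bond lengths, the transition state should be early.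

The calculation takes up the geometry of the step. The path runs in one stage. The optimised saddle point has C3-C2 measuring 2.48 Å at the transition state. The forecast of 2.25 Å for C3-C2 is 0.23 Å shorter than the calculated value. The other new contact is C5-C8 measuring 2.55 Å. The forecast of 2.85 Å for C5-C8 is 0.30 Å longer than the calculated value. In the ring, the same two bonds show C5-C8 measuring 1.49 Å at the product end of the path and C3-C2 measuring 1.49 Å.

The frontier orbitals come next. Partner A has the HOMO of partner A at -5.3 eV at B3LYP-D3(BJ)/def2-SVP and the LUMO of partner A at -0.1 eV at B3LYP-D3(BJ)/def2-SVP. Partner B has the HOMO of partner B at -7.8 eV at B3LYP-D3(BJ)/def2-SVP and the LUMO of partner B at -1.4 eV at B3LYP-D3(BJ)/def2-SVP. Across the two molecules, the gap from the HOMO of partner A to the LUMO of partner B at B3LYP-D3(BJ)/def2-SVP, 4.0 eV, is smaller than the gap from the HOMO of partner B to the LUMO of partner A at B3LYP-D3(BJ)/def2-SVP, 7.6 eV.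

Energies now enter the account. Unless something else is named, an energy here is an electronic energy at ωB97M-V/def2-TZVP on geometries from B3LYP-D3(BJ)/def2-SVP in the gas phase and a barrier is counted from the separated molecules. Bending the two partners into their shapes at the saddle point has a price, and the electronic distortion energy of partner A at B3LYP-D3(BJ)/def2-SVP in the gas phase, 9.1 kcal/mol, is larger than that of partner B, 3.6 kcal/mol. Against that price stands an electronic interaction energy of -14.7 kcal/mol between the two distorted partners at the transition state at B3LYP-D3(BJ)/def2-SVP in the gas phase. The path presents a 5.4 kcal/mol barrier at ωB97M-V/def2-TZVP//B3LYP-D3(BJ)/def2-SVP in the gas phase, in electronic energy, above the complex of the two partners. From the other starting point, the step presents a 1.1 kcal/mol barrier at ωB97M-V/def2-TZVP//B3LYP-D3(BJ)/def2-SVP in the gas phase, in electronic energy, above the separated molecules. The blind forecast of 7.0 kcal/mol for the barrier in electronic energy above the separated molecules at ωB97M-V/def2-TZVP//B3LYP-D3(BJ)/def2-SVP in the gas phase lies 5.9 kcal/mol over the calculated value. Beyond the saddle point lies the ring, with a -103.8 kcal/mol reaction energy at ωB97M-V/def2-TZVP//B3LYP-D3(BJ)/def2-SVP in the gas phase, in electronic energy, between the separate, relaxed molecules of the two sides.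

There remains the state of the bonds at the saddle point. By bond order is meant the Wiberg bond order in the IAO basis, by charge the IAO charge, at B3LYP-D3(BJ)/def2-SVP. The two new bonds show C3-C2 with a bond order of 0.21 at the transition state and C5-C8 with a bond order of 0.12. Of the bonds that the partners bring along, the calculation has C8-C2 with a bond order of 2.63 and C3-N1 with a bond order of 1.42. Charge passes between the molecules as well: partner A has given up 0.20 e of charge at the transition state, and partner B has taken up 0.20 e of charge at the transition state. One atom of the new ring shows -0.05 e on C5 at the reactant end of the path and 0.09 e on C5 at the transition state. The atom it bonds to shows -0.05 e on C8 at the reactant end of the path and -0.09 e on C8 at the transition state. Progress along the path can be read from the bond orders. C3-C2 has made 20% of its change in bond order, and C5-C8 has made 11% of its change in bond order. On average the two forming bonds stand at 16% of their change in bond order. The blind forecast that the transition state would be early holds: this is an early transition state.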